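Notes to self, reading the groups off the drawing: `c1n(c(nc1)CCc1c(c([c:8]c(O)c1Cl)OC[CH:7]=[CH2:5])Cl)Cc1ccccc1>>c1n(c(CCc2c(c([c:8]3[CH2:5][CH:7]COc3c2Cl)O)Cl)nc1)Cc1ccccc1`. C8 is the radical carbon of the arene and has no substituent of its own. One ring neighbour of C8 carries the hydroxyl group, and the other carries the allyloxy oxygen. That oxygen is joined to a methylene group, the methylene to C7, and C7 by a double bond to the terminal methylene carbon C5. Two chlorines sit on the arene, flanking the carbon that bears the two-carbon chain to the benzyl-substituted imidazole. None of these groups is bonded directly to C5, C7 or C8.

As drawn, the step is a six-membered ring closure by an aryl radical onto an allyl group.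

Bookkeeping from the drawing: C5-C8 forms, and C5-C7 becomes a single bond. In the product, C5 is a ring methylene and C7 is the radical carbon. The arene radical centre is gone, and the new radical centre sits in the new ring.

Two questions about the geometry. How far apart are C5 and C8 in the transition state? And what does C5-C7 look like there, compared with the two drawn structures?

The transition state has a C5-C8 distance of 2.34 Å in the transition state, together with C5-C7 of length 1.34 Å at the saddle point. For comparison, the reactant has C5-C7 measuring 1.32 Å at the reactant end. The product has C5-C7 measuring 1.48 Å at the path's end, and beside it C5-C8 at 1.51 Å in the path's last minimum.

Now the energies: how large is the barrier, and where do the two sides lie relative to each other? One convention for these notes: the measure is gas-phase free energy (Grimme's treatment of low modes, 298 K, 1 atm), from the path's first minimum. The source of both energies and geometries is a neural network potential, OrbMol v2. The ring closure has a 6.3 kcal/mol barrier. For the overall step, the calculation gives a reaction energy of -40.4 kcal/mol, from the first minimum to the last. One starting conformer stands behind the barrier. The potential mimics ωB97M-V in def2-TZVPD.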